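Student: How high is the barrier when these two molecules close to a ring, and what does the transition state look like?

Tutor: The forecaster thought at once of a ring closure in which both ends of one molecule add across the double bond of the other. Before I go on with that reasoning, let me fix the names: partner A is `[CH:9]#[N+:6][O-:4]`, which bears O4, N6 and C9, and partner B is `O=[N+]([O-])/[CH:1]=[CH:7]/C1CC1`, which bears C1 and C7. Read the drawn structures. C9-C7 forms and O4-C1 forms, so a ring of five atoms closes in the product `O=[N+]([O-])[C@H:1]1[O:4][N:6]=[CH:9][C@@H:7]1C1CC1`. C1 carries the nitro group and C7 carries the cyclopropyl group.

Now the reasoning from the structures alone. The forecaster reasoned that the nitro group would make the alkene electron-poor and polarise it toward attack at C7. It mistook the carbon end of partner A for the more nucleophilic one, which in a nitrile oxide is the oxygen, and so reasoned that C9 would reach C7 well before O4 closes onto C1. The forecaster argued that the cyclopropyl group would act as a mild donor and push in the same sense. With an electron-poor alkene and a nucleophilic partner, the forecaster expected a small frontier gap and an easier climb than for an unactivated alkene. It thought that bending the linear partner A would still cost something and would keep the climb from vanishing. For the geometry, both new bonds were expected to be long compared with their final lengths, the carbon-oxygen one the longer. The forecaster inferred that the saddle point would come early, since the ring closure should release a good deal of energy.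

Then the calculation, starting with the geometry. The optimised saddle point, where the reacting atoms form a ring of five atoms, has C9-C7 at 2.10 Å at the transition state. On this carbon-carbon distance, the forecast of 2.15 Å for C9-C7 came out 0.05 Å too long, which counts as a hit. The other contact appears as O4-C1 at 2.35 Å. The forecast of 2.45 Å for O4-C1 came out 0.10 Å too long, which counts as a hit.

How far have the bonds come at that point? A word on the conventions: bond orders are Wiberg bond orders in the IAO basis and charges are IAO charges, at B3LYP-D3(BJ)/def2-SVP. In these terms C9-C7 has covered 36% of the way to its product bond order at the transition state, and O4-C1 has covered 20% of the way to its product bond order. On average the two forming bonds stand at 28% of their change in bond order. As to where the saddle point lies on the path, the blind forecast that the transition state would be early holds: this is an early transition state.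

The cost of bending can be looked at by splitting the climb into parts, and for that an energy convention is needed: unless something else is named, an energy here is an electronic energy at ωB97M-V/def2-TZVP on geometries from B3LYP-D3(BJ)/def2-SVP in the gas phase, and a barrier is counted from the separated molecules. In that decomposition, the 18.6 kcal/mol of electronic energy to distort partner A, the 7.4 kcal/mol of electronic energy to distort partner B and the electronic interaction energy of -14.7 kcal/mol between them add up to the barrier of 11.3 kcal/mol in electronic energy above the separated molecules at B3LYP-D3(BJ)/def2-SVP in the gas phase.

That leaves your question on the height. The energy at the saddle point comes out as a barrier of 15.7 kcal/mol in electronic energy above the separated molecules at ωB97M-V/def2-TZVP//B3LYP-D3(BJ)/def2-SVP in the gas phase. Set against that number, the blind forecast of 11.0 kcal/mol for the barrier in electronic energy above the separated molecules at ωB97M-V/def2-TZVP//B3LYP-D3(BJ)/def2-SVP in the gas phase came out 4.7 kcal/mol too low.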